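`COc1ccc(-c2cc[n:1][c:9]([N:7]=[N+:8]=[N-:3])c2)cc1`

At the reactant end of the path, a chain of three nitrogen atoms, N7, N8 and N3, sits on C9 of a six-membered ring. C9 is the ring neighbour of the ring nitrogen N1, and another ring carbon carries a methoxyphenyl group. N7 is bonded to C9, N8 stands in the middle of the chain with a formal positive charge, and N3 is the free end of the chain with a formal negative charge. N1 and N3 share no bond here. The step as drawn is `COc1ccc(-c2cc[n:1][c:9]([N:7]=[N+:8]=[N-:3])c2)cc1>>COc1ccc(-c2cc[n:1]3[c:9](c2)[n:7][n:8][n:3]3)cc1`. As drawn, from left to right, this step is an azide-tetrazole ring closure.

Read from left to right, the drawing adds one new bond, N1-N3. The product as drawn holds a five-membered ring fused to the six-membered ring. Its atoms are N1, C9, N7, N8 and N3, and the formal charges of the chain are gone from the drawing. The methoxyphenyl group stands on the same ring carbon on both sides.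

Unless something else is named, an energy here is an electronic energy at B3LYP-D3(BJ)/def2-SVP in the gas phase, and a barrier is counted from the minimum at the reactant end of the path. By bond order is meant the Wiberg bond order in the IAO basis.

Everything now turns on N1-N3, the bond that closes the ring. How far apart do N1 and N3 stand at the opening of the stretch in which the bonds change, and what bond order do they share there? In the calculation, 1% into the stretch of the path in which the bonds change, the electronic energy at B3LYP-D3(BJ)/def2-SVP in the gas phase stands at 13.9 kcal/mol above the minimum at the reactant end of the path; N1-N3 is 2.46 Å long (bond order 0.09).

The next thing to place is the saddle point of the path, the structure at the top of the climb between the two ends. Where does the transition state lie? The transition state comes at 48% of the stretch of the path in which the bonds change.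

How far has the bond change come at that place? Judged by how far the bond change has come at the transition state, 37% (under 40% early, over 60% late), the transition state is early; the per cent of the stretch says where it lies on the way, which is another measure. Along the path the bonds change in one stage.

How high does the path reach at the transition state? The climb comes out as a barrier of 20.4 kcal/mol in electronic energy above the minimum at the reactant end of the path at B3LYP-D3(BJ)/def2-SVP in the gas phase, and beside it stands a barrier of 20.0 kcal/mol in electronic energy above the minimum at the reactant end of the path at ωB97M-V/def2-TZVP//B3LYP-D3(BJ)/def2-SVP in the gas phase.

Back to the atoms: what length and bond order does N1-N3 have at the next point along the path? On the computed path, 49% into the stretch of the path in which the bonds change, the electronic energy at B3LYP-D3(BJ)/def2-SVP in the gas phase stands at 20.4 kcal/mol above the minimum at the reactant end of the path; N1-N3 is 1.97 Å long (bond order 0.46).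

The point at 49% of that stretch is not the path's end: its energy stands 19.3 kcal/mol above the minimum at the product end of the path. The step as a whole has a reaction energy of 1.1 kcal/mol in electronic energy between the minima at the two ends of the path at B3LYP-D3(BJ)/def2-SVP in the gas phase. On the same geometries the more reliable ωB97M-V/def2-TZVP gives this step a reaction energy of -4.5 kcal/mol. In electronic energy the step is therefore downhill, not uphill.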